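Exam question: for the reaction `[CH:9]#[N+:7][CH2-:5].C[C:4]#[C:2]C1OCCO1>>C[C:4]1=[C:2](C2OCCO2)[CH:9]=[N:7][CH2:5]1`, follow the path from the reactant end to the product end, and state where the transition state lies, how far the bond changes have come there, and how high the barrier is.

Answer. At the reactant end stand two separate molecules. One of them, `[CH:9]#[N+:7][CH2-:5]`, is an open chain of three heavy atoms: C9, which carries one hydrogen, then N7, then C5, a methylene end. As drawn, N7 is joined to C9 by a triple bond and to C5 by a single bond; N7 bears the formal positive charge and C5 the formal negative charge. The other molecule, `C[C:4]#[C:2]C1OCCO1`, carries a five-membered ring with two oxygen atoms. In this molecule C2 and C4 are joined by a triple bond; the oxygen ring stands on C2 and a methyl group stands on C4.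

The product, `C[C:4]1=[C:2](C2OCCO2)[CH:9]=[N:7][CH2:5]1`, is drawn with a new five-membered ring. Its ring atoms are C9, N7, C5, C4 and C2. Two bonds form, C9-C2 and C5-C4, so each end atom of the chain binds one carbon of the triple bond. The drawn product has a double bond between C2 and C4 and another between C9 and N7, and it keeps the methyl group on C4 and the oxygen ring on C2.

As drawn, from left to right, this step is a 1,3-dipolar cycloaddition of a nitrile ylide to an alkyne.

For the path, what follows is electronic energy at B3LYP-D3(BJ)/def2-SVP in the gas phase wherever nothing else is named, with each barrier counted from the complex of the two partners. For the bonds, by bond order is meant the Wiberg bond order in the IAO basis.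

Where does the transition state lie? The transition state lies at 27% of the stretch of the path in which the bonds change. The atoms to look at there are C9 with C2 and C5 with C4: at 27% of the stretch of the path in which the bonds change the electronic energy at B3LYP-D3(BJ)/def2-SVP in the gas phase is 11.6 kcal/mol above the complex of the two partners, with C9-C2 at 2.38 Å (bond order 0.21), C5-C4 at 2.54 Å (0.19).

How high is the barrier? The calculation finds a barrier in electronic energy above the complex of the two partners at B3LYP-D3(BJ)/def2-SVP in the gas phase that comes to 11.6 kcal/mol. Beside it stands a barrier in electronic energy above the complex of the two partners at ωB97M-V/def2-TZVP//B3LYP-D3(BJ)/def2-SVP in the gas phase that comes to 12.5 kcal/mol.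

How far have the bond changes come at the transition state? Judged by how far the bond changes have come at the transition state, 19% on average (under 40% early, over 60% late), the transition state is early; the per cent of the stretch says where it lies on the way, which is another measure.

Along the path the bonds change in one stage. The atoms to look at remain C9 with C2 and C5 with C4: at 97% of the stretch of the path in which the bonds change the electronic energy at B3LYP-D3(BJ)/def2-SVP in the gas phase is 66.8 kcal/mol below the complex of the two partners, with C9-C2 at 1.57 Å (bond order 1.02), C5-C4 at 1.66 Å (0.95).

The point at 97% of that stretch is not the path's end: its energy stands 21.4 kcal/mol above the minimum at the product end of the path. The step as a whole has a reaction energy of -88.2 kcal/mol in electronic energy between the minima at the two ends of the path at B3LYP-D3(BJ)/def2-SVP in the gas phase.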